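What sits on the reacting atoms in `C[N+:5]([BH-:4](c1ccoc1)c1ccoc1)=[CH2:7]>>C[N:5]([B:4](c1ccoc1)c1ccoc1)[CH3:7]`? You find B4 bearing H4 and two furan rings, and N5 bearing a methyl group, with C7 as its methylene end. The step drawn here, read from left to right, is a hydride shift from boron to carbon in the Lewis adduct of a borane and an imine. The step starts from the Lewis adduct of the borane and the imine, and the B-N bond stays; the saddle point and the path are computed here for that adduct alone, in the gas phase. Now look closer at the reactant. Each furan ring has five atoms, one of them oxygen, and joins boron through a carbon with one ring carbon between it and that oxygen. How many bonds does B4 have on the left? Four: to H4, to N5 and to the two rings, and it carries the formal negative charge. N5 carries the formal positive charge and is double-bonded to C7, which holds two hydrogens. What changes between the two sides? The H4-C7 bond forms, the B4-H4 bond breaks, and C7-N5 drops to a single bond. What do you have on the right? C7 holds three hydrogens, so it is a second methyl group on N5. B4 has three bonds, to N5 and to the two rings. Neither B4 nor N5 carries a formal charge there. Every structure stays as optimised in the gas phase; a solvent model changes the energy alone; the barriers told here are electronic energies, all at B3LYP-D3(BJ)/def2-SVP; each barrier stands above the reactant at its lowest located minimum. For this step a barrier of 31.5 kcal/mol in the gas phase stands beside one of 32.7 kcal/mol in a conductor-like polarizable continuum model of toluene; the shift with the change of medium is +1.2 kcal/mol. Across the 108 steps counted in this class, the shifts centre on a median of +1.4 kcal/mol, with eight of ten inside +1.0 kcal/mol to +1.8 kcal/mol; this step belongs to those counted and lies within that span. With a further step of the class in view, its barrier in the gas phase plus 1.4 kcal/mol stands for the one in the conductor-like model of toluene, in most cases within 0.4 kcal/mol, the span's greatest distance from the median; the margin is as wide as the shift scatters in the class and says nothing of a model's accuracy. Worked through for this step, 31.5 kcal/mol plus 1.4 kcal/mol equals 32.9 kcal/mol; computed in the conductor-like model of toluene, the barrier is 32.7 kcal/mol; the two lie 0.2 kcal/mol apart, inside the margin; with nothing added the gap would be 1.2 kcal/mol.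

How often such an estimate holds was counted on some computed cases of the class; for further cases it may hold less often.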